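The question asks which bonds change in `C[C@H:7]1[CH:1]=[C:3](c2ccccc2Cl)[CH2:4][N:8]=[N:5]1>>C/[CH:7]=[CH:1]/[C:3](c1ccccc1Cl)=[CH2:4].[N:8]#[N:5]` and how high the barrier of this one step stands.

Two bonds have to be broken, C7-N5 and C4-N8, and no bond between previously unconnected atoms has to be made. The rest of the change lies in bond orders: C7-C1 rises to a double bond, C3-C4 rises to a double bond, C1-C3 drops to a single bond, and N8-N5 rises to a triple bond.

Start from the reactant, `C[C@H:7]1[CH:1]=[C:3](c2ccccc2Cl)[CH2:4][N:8]=[N:5]1`. Its ring has six atoms, read round in the order C7, C1, C3, C4, N8, N5. C7 carries the methyl group and one hydrogen and is the only stereocentre. C1 carries one hydrogen and is joined to C3 by the ring's carbon-carbon double bond. C3 carries the ortho-chlorophenyl group, and C4 is a methylene carbon. N8 and N5 share the nitrogen-nitrogen double bond, and each has one bond to a ring carbon: N8 to C4, N5 to C7.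

Cutting those two carbon-nitrogen bonds releases N8 and N5 as dinitrogen, `[N:8]#[N:5]`, and leaves an open chain of four carbons, C4, C3, C1, C7. In curved-arrow terms, three electron pairs shift round the ring: the pair of C7-N5 moves into C7-C1, the double-bond pair of C1-C3 moves into C3-C4, and the pair of C4-N8 moves into N8-N5. The diene `[CH2:4]=[C:3](/[CH:1]=[CH:7]/C)c1ccccc1Cl` is the result. Its double bonds are C7-C1 and C3-C4, the methyl group stays on C7, and the ortho-chlorophenyl group stays on C3. As drawn, the C7-C1 double bond is trans, and C7 is no longer a stereocentre.

No structure was relaxed in a solvent: each number there rests on single points at the gas-phase geometries and is set against the gas phase; energies are electronic, at B3LYP-D3(BJ)/def2-SVP, the barrier counted from the minimum at the reactant end of the path; 0.5 kcal/mol or less counts as about the same. The calculation finds a barrier of 8.9 kcal/mol in the gas phase for this step. For acetonitrile, the conductor-like model raises the barrier by 1.7 kcal/mol; SMD raises it by 2.2 kcal/mol. For toluene, the conductor-like model raises the barrier by 0.9 kcal/mol; SMD raises it by 1.2 kcal/mol. In the conductor-like model the barrier comes out 0.8 kcal/mol higher in acetonitrile than in toluene. The charges are IAO charges. The labelled atoms are C7, C1, C3, C4, N8 and N5, the ring atoms of the reactant as drawn: C7-N5 and C4-N8 break, C7-C1 and C3-C4 rise to double bonds, C1-C3 drops to a single bond, and N8-N5 rises to a triple bond. Signs aside, the labelled atoms bear about as much charge at the transition state as at the reactant end of the path. In every 100 steps computed alike whose labelled atoms bear about as much charge, signs aside, at the transition state, acetonitrile in the conductor-like model lowers the barrier in 51, raises it in 16 and leaves it about the same in 33: this step belongs to the 16 with the higher barrier; in SMD acetonitrile raises this step's barrier.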